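`N#CC[N:8]=[N+:3]=[N-:4].CO/[CH:7]=[CH:2]/C`

Before trusting any picture of this reaction, it helps to fix exactly which atoms take part. They form a ring of five: N8, N3 and N4 of the azide `N#CC[N:8]=[N+:3]=[N-:4]`, and C7 and C2 of the alkene `CO/[CH:7]=[CH:2]/C`. N8 carries the methylene group that leads to the cyano group. N4 is the free end of the azide. C7 bears the methoxy group and C2 bears the methyl group. The product is `CO[C@H:7]1[N:4]=[N:3][N:8](CC#N)[C@@H:2]1C`, a ring closed by two new bonds: N8-C2 forms and N4-C7 forms. Within the alkene, C2-C7 drops to a single bond. As drawn, N8-N3 drops to a single bond as well, while N3 and N4 stay joined by a double bond.

The drawing says what changes and is silent on everything else. Three things have to be known. Where do the atoms stand, and what is the energy, at the start of the stretch in which the bonds change? Where on that stretch does the transition state lie, and how high is it? And do the two new bonds change together or one after the other?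

Two conventions come ahead of any number. On the energies, what follows is electronic energy at B3LYP-D3(BJ)/def2-SVP in the gas phase wherever nothing else is named, with each barrier counted from the complex of the two partners. On the bonds, by bond order is meant the Wiberg bond order in the IAO basis, by charge the IAO charge.

The place to look at the reactant end is the pair of gaps between nitrogen and carbon, N8 to C2 and N4 to C7. In the calculation, 1% into the stretch of the path in which the bonds change, the electronic energy at B3LYP-D3(BJ)/def2-SVP in the gas phase stands at 10.3 kcal/mol above the complex of the two partners; N8-C2 is 2.55 Å long (bond order 0.05), N4-C7 is 2.63 Å long (0.05).

What to watch next is again those two gaps, each with its bond order, and the energy beside them, now at the top of the profile. There, 41% into that stretch the energy stands at 18.9 kcal/mol; N8-C2 is 2.17 Å long (bond order 0.31), N4-C7 is 2.19 Å long (0.33). As for the location of the summit, the transition state lies at 41% of the stretch of the path in which the bonds change.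

A sceptic asks at once how much one method's word is worth for the height. The geometry's own level yields an 18.9 kcal/mol barrier in electronic energy above the complex of the two partners at B3LYP-D3(BJ)/def2-SVP in the gas phase. A single-point energy on the same geometry gives a 24.2 kcal/mol barrier in electronic energy above the complex of the two partners at ωB97M-V/def2-TZVP//B3LYP-D3(BJ)/def2-SVP in the gas phase.

That leaves the question of sequence, which a single point on the path cannot decide; it needs the course of both bonds over the whole stretch. How far along is each when its change is at the midpoint? For one bond, N8-C2 reaches half of its change at 55% of the stretch of the path in which the bonds change. For the other, N4-C7 reaches half of its change at 53% of that stretch. The computed verdict on the sequence is that along the path N4-C7 and N8-C2 change together.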